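Two bonds have to form in `O=[C:1]=[CH:2]Br.C1CC1[CH:8]=[O:4]>>O=[C:1]1[C@@H:2](Br)[C@H:8](C2CC2)[O:4]1`: C2-C8 and C1-O4. C2-C1 drops to a single bond, and C8-O4 drops to a single bond. Neither of these two links is drawn as breaking outright. The bromine stays on C2, the cyclopropane ring stays on C8, and the outer oxygen keeps its double bond to C1. The product, `O=C1O[C@@H](C2CC2)[C@@H]1Br`, holds a new ring of four atoms. As drawn, from left to right, this step is a [2+2] cycloaddition of a ketene with a carbonyl compound to a beta-lactone.

What has to be known before anyone quotes a barrier for this step? How high is the saddle point, and counted from what? Does the number stay put when the method changes and the structures do not? Does a surrounding medium shift it? And where does the path end?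

A barrier is a difference between two energies, so both ends of that difference have to be named, along with the way the energy was obtained. Energies are given in electronic energy at ωB97M-V/def2-TZVP//B3LYP-D3(BJ)/def2-SVP in the gas phase, unless something else is named, and a barrier is counted from the separated molecules.

How high, then, is the climb to the saddle point of this step? The calculation gives a barrier of 17.4 kcal/mol in electronic energy above the separated molecules at ωB97M-V/def2-TZVP//B3LYP-D3(BJ)/def2-SVP in the gas phase.

That is one number from one method, and a sceptic asks for its neighbours. Hold the structures fixed and change only the method. The barrier in electronic energy above the separated molecules in the gas phase, always with the saddle point and the minima on both sides as optimised at B3LYP-D3(BJ)/def2-SVP, comes to 13.1 kcal/mol at B3LYP-D3(BJ)/def2-SVP, 15.6 kcal/mol at M06-2X/6-31G(d), 18.0 kcal/mol at M06-2X/def2-TZVP, 10.5 kcal/mol at PBE0-D3(BJ)/def2-SVP and 17.4 kcal/mol at ωB97M-V/def2-TZVP.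

A list like this still leaves the individual comparisons to be spelled out, each against the method that built the structures. To begin with, in electronic energy in the gas phase, the change from B3LYP-D3(BJ)/def2-SVP to M06-2X/6-31G(d)//B3LYP-D3(BJ)/def2-SVP raises the barrier, counted from the separated molecules, by 2.6 kcal/mol. The next comparison keeps the same functional and changes the basis set: in electronic energy in the gas phase, the change from B3LYP-D3(BJ)/def2-SVP to M06-2X/def2-TZVP//B3LYP-D3(BJ)/def2-SVP raises the barrier, counted from the separated molecules, by 4.9 kcal/mol. The remaining comparison concerns one more functional: in electronic energy in the gas phase, the change from B3LYP-D3(BJ)/def2-SVP to PBE0-D3(BJ)/def2-SVP//B3LYP-D3(BJ)/def2-SVP lowers the barrier, counted from the separated molecules, by 2.6 kcal/mol.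

All of this still describes isolated molecules, so the question of the medium remains open. Two solvents come into the calculation, each under two continuum models. For the first solvent, going from the gas phase to a conductor-like polarizable continuum model of toluene at B3LYP-D3(BJ)/def2-SVP, in electronic energy, lowers the barrier, counted from the separated molecules, by 1.7 kcal/mol. Its second model adds a further entry: going from the gas phase to the SMD (solvation model based on density) continuum model of toluene at B3LYP-D3(BJ)/def2-SVP, in electronic energy, lowers the barrier, counted from the separated molecules, by 2.1 kcal/mol. For the other solvent, going from the gas phase to a conductor-like polarizable continuum model of acetonitrile at B3LYP-D3(BJ)/def2-SVP, in electronic energy, lowers the barrier, counted from the separated molecules, by 3.4 kcal/mol. Its second model completes the set: going from the gas phase to the SMD (solvation model based on density) continuum model of acetonitrile at B3LYP-D3(BJ)/def2-SVP, in electronic energy, lowers the barrier, counted from the separated molecules, by 4.7 kcal/mol.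

One question is left, and it concerns the far side of the saddle point, where the ring of four atoms has closed. The step ends with a reaction energy of -28.8 kcal/mol in electronic energy between the minima at the two ends of the path at ωB97M-V/def2-TZVP//B3LYP-D3(BJ)/def2-SVP in the gas phase, beside a reaction energy of -25.7 kcal/mol in electronic energy between the minima at the two ends of the path at B3LYP-D3(BJ)/def2-SVP in the gas phase.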